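The bonds to be made and broken are named by the atom labels of the reaction `N#[C:5][CH2:2][C:9]1([OH:3])CC1>>C1C[C:9]1=[CH2:2].N#[C:5][OH:3]`. This step is classed by the bonds that change in it: a carbon-oxygen bond forms, a carbon-carbon bond breaks, a carbon-oxygen bond breaks and a carbon-carbon single bond becomes a double bond; the other members are steps that start from one molecule, taken from two public data sets and computed anew, that share this pattern. The class takes in which changing bonds share an atom and leaves out all else in a structure; in size the members go up to 10 non-hydrogen atoms. O3-C5 forms, joining the hydroxyl oxygen to the carbon of the cyano group. C2-C5 breaks, which detaches that cyano carbon from the methylene carbon of the side chain. O3-C9 breaks at the ring carbon, and C9-C2 rises to a double bond. The reactant `N#[C:5][CH2:2][C:9]1([OH:3])CC1` is a cyclopropanol, a single neutral molecule with a three-membered carbon ring. Its ring carbon C9 carries O3, the side-chain carbon C2 and the two ring methylene carbons, and it bears no hydrogen. C2 bears two hydrogens and stands between C9 and C5. C5 is triply bonded to an unlabelled nitrogen, and O3 bears one hydrogen. In the reactant the four reacting atoms are linked as an open chain, from O3 through C9 and C2 to C5. At the saddle point O3, C5, C2 and C9 form a ring of four atoms. Two molecules result. In methylenecyclopropane, `[CH2:2]=[C:9]1CC1`, the three-membered ring now bears a terminal methylene group on C9 through the new double bond; in cyanic acid, `N#[C:5][OH:3]`, C5 now bears O3 with its hydrogen. In this class one molecule passes through the saddle point; its barriers here are measured from the minimum at the reactant end of the path, at B3LYP-D3(BJ)/def2-SVP, on that level's own geometries and harmonic frequencies, the gas ideal at 1 atm, 298.15 K. To reach a free energy of activation the electronic barrier is corrected for zero-point energy, for thermal enthalpy and, through minus the temperature times its change, for entropy. -2.8 kcal/mol: that is the correction of this step, whose barrier is 86.0 kcal/mol in electronic energy and 83.2 kcal/mol in free energy. Counted over 325 of the class's steps, the correction has a median of -2.8 kcal/mol; the middle four fifths reach from -4.6 kcal/mol to -1.5 kcal/mol; the step told here lies inside that range. To estimate a further step of this class, take 2.8 kcal/mol off its electronic barrier and expect to be within 1.8 kcal/mol, as for at least four in five counted steps. Here: 83.2 kcal/mol with the median correction, 83.2 kcal/mol by the calculation: 0.0 kcal/mol apart, inside the margin. This step's electronic barrier is better taken from ωB97M-V/def2-TZVP, which on the same geometries gives 93.0 kcal/mol.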